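A: Start with the drawing: `Cc1ccc(/[CH:9]=[CH:5]\[CH2:6][B:3](C)C)cc1>>Cc1ccc([C@@H:9]([B:3](C)C)[CH:5]=[CH2:6])cc1`. On the left, B3 carries two methyl groups and is bonded to the methylene carbon C6. C6 is joined to C5, C5 is double-bonded to C9, and C9 bears a hydrogen and the para-methylphenyl ring.

B: And on the right?

A: B3 now sits on C9, next to the ring. C9 holds a hydrogen, the ring, boron and C5, and C6 has become the methylene end of a vinyl group.

B: Which bonds must change to get there?

A: B3-C9 forms and B3-C6 breaks. C6-C5 rises to a double bond, and C5-C9 drops to a single bond.

B: Does anything happen to the ring or to the methyl groups on boron?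

A: As drawn, nothing does: both methyl groups stay on B3, and the ring stays on C9.

A: As drawn, from left to right, this step is a 1,3-borotropic shift of an allylboron compound.

B: Where was the saddle point located?

A: The saddle point and the minima on both sides were optimised at B3LYP-D3(BJ)/def2-SVP. Every other level is a single point on those geometries.

B: That leaves two open questions. What does PBE0-D3(BJ)/def2-SVP do to the barrier? And what does ωB97X-D/6-311+G(d,p) do to it?

A: For the energies from here on, barriers are counted from the reactant at its lowest located minimum; unless something else is named they are given in electronic energy, in the gas phase, at B3LYP-D3(BJ)/def2-SVP. Take the change of functional at the same basis set: in electronic energy in the gas phase, the change from B3LYP-D3(BJ)/def2-SVP to PBE0-D3(BJ)/def2-SVP//B3LYP-D3(BJ)/def2-SVP lowers the barrier, counted from the reactant at its lowest located minimum, by 5.5 kcal/mol.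

B: And the level with the other functional and the other basis set?

A: In electronic energy in the gas phase, the change from B3LYP-D3(BJ)/def2-SVP to ωB97X-D/6-311+G(d,p)//B3LYP-D3(BJ)/def2-SVP lowers the barrier, counted from the reactant at its lowest located minimum, by 1.4 kcal/mol.

B: How high is the barrier itself at each of the three?

A: The barrier in electronic energy above the reactant at its lowest located minimum in the gas phase, always with the saddle point and the minima on both sides as optimised at B3LYP-D3(BJ)/def2-SVP, comes to 16.8 kcal/mol at B3LYP-D3(BJ)/def2-SVP, 11.3 kcal/mol at PBE0-D3(BJ)/def2-SVP and 15.4 kcal/mol at ωB97X-D/6-311+G(d,p).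

B: Now the two ends of the step, the allyl compound on the left and its isomer on the right. What separates them?

A: The geometry's own level gives a reaction energy in electronic energy between the separate, relaxed molecules of the two sides at B3LYP-D3(BJ)/def2-SVP in the gas phase that comes to 4.5 kcal/mol. Next comes a reaction energy in electronic energy between the separate, relaxed molecules of the two sides at PBE0-D3(BJ)/def2-SVP//B3LYP-D3(BJ)/def2-SVP in the gas phase that comes to 4.7 kcal/mol. The third entry is a reaction energy in electronic energy between the separate, relaxed molecules of the two sides at ωB97X-D/6-311+G(d,p)//B3LYP-D3(BJ)/def2-SVP in the gas phase that comes to 3.3 kcal/mol.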